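Look at the two molecules as they are drawn, and you can already name every group that matters. The first partner is `C[N:3]1C[CH:2]1[OH:8]`. It is a ring of three atoms, one nitrogen and two carbons. N3 carries a methyl group. C2, its neighbour in the ring, carries a hydroxyl group, made of O8 and H8. The second partner is `[H]/[N:1]=[N:5]/[H]`, two nitrogens joined by a double bond, each with one hydrogen. The product is `C[N:3](C[CH:2]=[O:8])[NH:5][NH2:1]`, an open chain with an aldehyde at one end and three nitrogens in a row at the other.

Which bonds must change to get there? N1-H8 forms and N3-N5 forms. O8-H8 breaks and N3-C2 breaks. C2-O8 rises to a double bond, and N5-N1 drops to a single bond. At the transition state the reacting atoms form a ring of six atoms.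

What would you say with nothing but these drawings? The forecaster reasoned that the contact between N3 and N5 would be the natural opening event. It reasoned that this contact would put positive character on N3, and that this would weaken N3-C2. The small ring was expected to open only afterwards, with the proton leaving O8 afterwards as well. The forecaster therefore pictured a path in two distinct stages through one saddle point. The saddle point was expected to be central on the path. On the height, the forecaster argued that the driving force should help, but that four bonds would have to reorganise and that the proton would have to cross the ring of six. From this it guessed its barrier.

Now walk along the path. Two conventions come with us: the level is B3LYP-D3(BJ)/def2-SVP in the gas phase and the energies are given in electronic energy, unless something else is named; a barrier is counted from the complex of the two partners. Also, the bond orders are of Wiberg's kind, in the IAO basis.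

Where do the atoms stand at the reactant end of the stretch? Look at the proton and at the gap between the two nitrogens: at 1% of the stretch of the path in which the bonds change the electronic energy at B3LYP-D3(BJ)/def2-SVP in the gas phase is 15.7 kcal/mol above the complex of the two partners, with N1-H8 at 1.67 Å (bond order 0.17), N3-N5 at 2.23 Å (0.15), O8-H8 at 1.00 Å (0.71), N3-C2 at 1.46 Å (0.93).

How high is the top? The calculation gives a 31.5 kcal/mol barrier in electronic energy above the complex of the two partners at B3LYP-D3(BJ)/def2-SVP in the gas phase. On the same geometries, the second level yields a 38.2 kcal/mol barrier in electronic energy above the complex of the two partners at ωB97M-V/def2-TZVP//B3LYP-D3(BJ)/def2-SVP in the gas phase. Against that height, the blind forecast of 28.0 kcal/mol for the barrier in electronic energy above the complex of the two partners at B3LYP-D3(BJ)/def2-SVP in the gas phase was 3.5 kcal/mol too low.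

And where on the path does that top lie? The transition state comes at 25% of the stretch of the path in which the bonds change. As to its character, the blind forecast that the transition state would be central holds: judged by how far the bond changes have come, the transition state is central.

Next, look past the top, at the small ring and at where the proton now sits: at 50% of the stretch of the path in which the bonds change the electronic energy at B3LYP-D3(BJ)/def2-SVP in the gas phase is 24.2 kcal/mol above the complex of the two partners, with N1-H8 at 1.03 Å (bond order 0.82), N3-N5 at 1.72 Å (0.73), O8-H8 at 1.81 Å (0.08), N3-C2 at 1.78 Å (0.45).

What about the proton's two bonds? Along the path N1-H8 and O8-H8 change together. Set the proton against the ring bond, and along the path N1-H8 changes before N3-C2. Does that divide the path into parts? The blind forecast that the path would run in two stages does not hold: along the path the bonds change in one stage.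

That leaves the two bonds at N3. The forecast that N3-N5 would change before N3-C2 along the path has the numbers leaning in its favour: they put N3-N5 ahead, though not by enough on every measure for a firm call.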